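As drawn, the reacting nitrogen bears a silyl group and an aryl ring and stands next to an acetyl carbonyl: `C[C:4](=[O:7])[N:5](c1cccc([N+](=O)[O-])c1)[SiH3:3]>>C/[C:4]([O:7][SiH3:3])=[N:5]\c1cccc([N+](=O)[O-])c1`. The step drawn here, read from left to right, is a 1,3-shift of a silyl group from nitrogen to oxygen. The reactant is an acetamide with two substituents on its nitrogen. N5 carries Si3, a silicon with three hydrogens, and a phenyl ring with a nitro group meta to N5. The nitro group is drawn with a formal positive charge on its nitrogen and a formal negative charge on one oxygen. C4, the carbonyl carbon, carries a methyl group and is bonded to both N5 and O7, which places it between the two ends of the shift. The product is a silyl imidate, in which O7 carries Si3 and N5 has two neighbours, C4 and the aryl ring. Si3-O7 is the new bond on the product side, and Si3-N5 is gone. N5-C4 rises to a double bond. C4-O7 drops to a single bond. Both molecules are neutral overall, and they are isomers. The energies are electronic, in the gas phase; a reaction energy is the difference between the reactant and the product, each at its lowest located minimum; the two levels differ in how the energy is computed, not in the structures: the geometries are those of B3LYP-D3(BJ)/def2-SVP. This step's reaction energy reads -0.7 kcal/mol at B3LYP/def2-SVP and 1.4 kcal/mol at B3LYP-D3(BJ)/def2-SVP; that is a shift of +2.1 kcal/mol; so the reaction energy changes sign with the level. Over 198 counted steps of this class, the shift has its median at +1.9 kcal/mol; +1.0 kcal/mol to +3.6 kcal/mol holds eight of ten; this step, one of those counted, lies inside that span. With a further step of this class in hand, the reaction energy at B3LYP-D3(BJ)/def2-SVP is estimated as the one at B3LYP/def2-SVP plus 1.9 kcal/mol, usually to within 1.7 kcal/mol, that span's farthest reach from its median; that margin is on the change of level alone. For this step the rule yields -0.7 kcal/mol plus 1.9 kcal/mol, that is 1.2 kcal/mol; at B3LYP-D3(BJ)/def2-SVP the calculation gives 1.4 kcal/mol, a gap of 0.2 kcal/mol, inside the margin.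

How often such an estimate holds was counted on some computed cases of the class; for further cases it may hold less often.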